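`CC(=O)[C:1]1=[CH:9][C:3](=O)[C@@H:6]1C`

An acetyl group sits on C1 and a methyl group on C6 in `CC(=O)[C:1]1=[CH:9][C:3](=O)[C@@H:6]1C>>CC(=O)/[C:1]([CH:9]=[C:3]=O)=[CH:6]/C`. The reactant is a cyclobutenone: a ring of four carbon atoms that holds one carbon-carbon double bond and one ketone carbonyl. C1 is doubly bonded to C9, which bears one hydrogen, and C3 is the carbonyl carbon between C9 and C6. C6, a stereocentre, bears one hydrogen besides its methyl group, and its bond to C1 closes the ring. In the single step drawn, C3-C6 breaks and the ring opens. C3-C9 rises to a double bond, C1-C6 rises to a double bond, and C9-C1 drops to a single bond. The product is an open-chain vinylketene: C3 and C9 form its ketene unit with the oxygen, and C6 is now an alkene carbon, with the new double bond to C1 drawn as a single stereoisomer.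

A card (the numbers of one class's reactions, counted together) of this reaction's class rests on 40 reactions that we have computed ourselves; each is, as drawn, an electrocyclic ring opening of a cyclobutenone to a vinylketene; all of them start from a 4-methylcyclobutenone with a group at position 3; where a reaction has more than one path, the card counts the one that forms the new stereogenic double bond in the (E) form. Measured from the minimum at the reactant end of the path, every barrier here is an electronic energy at ωB97M-V/def2-TZVP//B3LYP-D3(BJ)/def2-SVP in the gas phase. The card's median barrier is 31.4 kcal/mol, and eight of ten of its barriers lie between 28.8 kcal/mol and 32.1 kcal/mol. The card checks itself: one member is left out and estimated by the median of the rest, and so each in turn; the mean miss is 1.0 kcal/mol, and for 78% of the members the estimate comes within two kcal/mol. For this reaction, left out of the count, the card says 31.4 kcal/mol. This reaction's calculated barrier is 31.9 kcal/mol. Against the card's middle eight tenths this barrier lies inside the span. The estimate stands 0.5 kcal/mol too low, which is smaller than the 1.0 kcal/mol that the card errs by on the mean. At the saddle point, the card has C3-C6 between 2.09 Å and 2.14 Å in eight of ten reactions and estimates 2.11 Å; calculated: 2.08 Å.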